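Two bonds form in `C1C[N+:4]([O-:2])=[CH:1]C1.FC(F)[C:9]#[CH:5]>>FC(F)[C:9]1=[CH:5][O:2][N:4]2CCC[C@@H:1]21`: C1-C9 and O2-C5. In the same step C1-N4 drops to a single bond and C9-C5 drops from a triple to a double bond, and no bond is drawn as breaking. One reactant is a nitrone built on a ring of five atoms, which consists of C1, N4 and three methylene groups. N4 carries the formal positive charge and is bonded to O2, which carries the formal negative charge. C1 bears one hydrogen, and its other neighbours are N4 and a ring methylene group. A second ring methylene group stands on N4. The other reactant is a small alkyne whose two reacting carbons differ: C5 bears a hydrogen, and C9 bears a difluoromethyl group, which has two fluorines and one hydrogen on its carbon. The product contains a new ring of five atoms made up of C1, C9, C5, O2 and N4, with the double bond between C9 and C5 and no formal charges. C1 is now a stereocentre, drawn with one configuration, and bears its hydrogen, N4, C9 and the ring methylene group.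

A card (the numbers of one class's reactions, counted together) of this reaction's class rests on 39 reactions that we have computed ourselves; each is, as drawn, a 1,3-dipolar cycloaddition of a nitrone to an alkyne; without exception they pair a nitrone with a terminal alkyne; the card takes, of each reaction, the path that bonds the substituted carbon of the alkyne to the carbon end of the dipole. Energies are electronic energies at ωB97M-V/def2-TZVP//B3LYP-D3(BJ)/def2-SVP in the gas phase; a barrier counts from the separated molecules. The barriers on the card centre on a median of 11.8 kcal/mol and, for eight of ten, stay between 9.1 kcal/mol and 13.7 kcal/mol. The card checks itself: one member is left out and estimated by the median of the rest, and so each in turn; the mean miss is 1.8 kcal/mol, and for 62% of the members the estimate comes within two kcal/mol. The card's estimate for this reaction, made without it, comes to 11.8 kcal/mol. The barrier that the calculation finds for this reaction is 6.6 kcal/mol. Of the card's barriers eight in ten fill a range, and this one lies under its lower end. The estimate came out 5.2 kcal/mol too high, a miss larger than the card's mean error of 1.8 kcal/mol. At the saddle point, C1-C9: between 2.16 Å and 2.26 Å in eight of ten of the card's reactions, 2.22 Å by the card's estimate, 2.23 Å in the calculation; O2-C5: between 1.98 Å and 2.12 Å in eight of ten of the card's reactions, 2.08 Å by the card's estimate, 2.03 Å in the calculation.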